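`C/[CH:5]=[N:6]\O.[H]/N=[CH:2]\[OH:1]`

Which bonds change when these two small molecules meet, and what do they make?

The bonds change in a ring of four reacting atoms at the saddle point, N6, C2, O1 and C5 in turn, and the reaction as drawn is `C/[CH:5]=[N:6]\O.[H]/N=[CH:2]\[OH:1]>>[H]/N=[CH:2]\[N:6](O)[CH:5](C)[OH:1]`. A class here gathers steps in which the same bonds change; in this step a carbon-nitrogen bond forms, a carbon-oxygen bond forms, a carbon-oxygen bond breaks and a carbon-nitrogen double bond becomes a single bond; its fellow members are steps that start from two molecules, from a public data set, recomputed here. For the class it counts which bonds change and which of them share an atom, nothing else in the molecules; no member has more than 10 non-hydrogen atoms.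

The left-hand molecule is an oxime: C5 bears a methyl group and one hydrogen and is doubly bonded to N6, and N6 bears a hydroxyl group. The right-hand molecule has a single carbon, C2. It bears one hydrogen, the hydroxyl group of O1 and a double bond to an unlabelled nitrogen that carries a hydrogen of its own. Each side of the ring of reacting atoms is a changing bond: N6-C2 forms, C5-O1 forms, C2-O1 breaks and C5-N6 drops to a single bond. The product is one molecule with two new bonds. N6 now bears C2, C5 and its hydroxyl group. C5 now bears the hydroxyl group of O1 along with its methyl group and its hydrogen. C2 now bears N6 in the place of O1.

Both barriers count from the separated molecules, at B3LYP-D3(BJ)/def2-SVP, with geometries and harmonic frequencies of that level, as ideal gases at 298.15 K and 1 atm each; in this class two molecules meet at the saddle point. A Gibbs free energy of activation adds to the electronic barrier the changes in zero-point energy, thermal enthalpy and, times minus the temperature, entropy. For this step the calculation gives 59.5 kcal/mol in electronic energy and 71.6 kcal/mol in free energy: its correction is +12.1 kcal/mol. At the saddle point the two partners travel and tumble as one body; the free motion that is lost shows in the entropy term, +13.0 kcal/mol by itself. Counted over 65 of the class's steps, the correction has a median of +12.3 kcal/mol; the middle four fifths reach from +10.7 kcal/mol to +14.0 kcal/mol; the step told here lies inside that range. With 12.3 kcal/mol added, the electronic barrier met the barrier in free energy within 1.7 kcal/mol in at least four of five counted steps; the same serves for a further step of the class. Checked on this step itself: 71.8 kcal/mol from the rule, 71.6 kcal/mol from the calculation, a distance of 0.2 kcal/mol, inside the margin.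

How often such an estimate holds was counted on some computed cases of the class; for further cases it may hold less often.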